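`CC(C)CC(C)(C)[c:4]1[n:6][s:8][c:7](=O)[o:9]1>>CC(C)CC(C)(C)[C:4]#[N+:6][S-:8].O=[C:7]=[O:9]`

`COC(OC)C(C)(C)[c:4]1[n:6][s:8][c:7](=O)[o:9]1>>COC(OC)C(C)(C)[C:4]#[N+:6][S-:8].O=[C:7]=[O:9]`

The two reactions shown share their class: either one, taken from left to right as drawn, is a loss of carbon dioxide from a 1,3,4-oxathiazol-2-one to a nitrile sulfide.

Single change between the two: an isobutyl group in the isobutyl member, a dimethoxymethyl group in the dimethoxymethyl member. Left-hand side of each: one molecule, built on a five-membered ring. Ring order is C4, N6, S8, C7, O9, back to C4, with a carbonyl oxygen outside the ring on C7 and the side chain on C4. Right-hand side of each: two molecules. One is the nitrile sulfide, a chain of C4, N6 and S8 with a positive formal charge on N6 and a negative one on S8; the other is carbon dioxide, made of C7, O9 and the carbonyl oxygen. The bond changes are the same in both members. C4-O9 and S8-C7 are gone on the right. C4-N6 is drawn triple there, and C7-O9 rises to a double bond. Now the place of the changed group. C4 carries a quaternary carbon with two methyl groups, and the changed group is the third substituent on that carbon, on both sides of each reaction. The group is further off: one carbon away from C4, on no atom whose bonds change and next to none.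

One definition serves both members: right-hand side less left-hand side, taken between the separate, relaxed molecules of the two sides; only the medium changes; the reaction energies stay electronic and at B3LYP-D3(BJ)/def2-SVP; the structures of reactants and products were optimised once, in the gas phase, and both media use them; two reaction energies within 1.0 kcal/mol of each other are too close to call; otherwise the more negative one is named as the lower.

The reaction energies in the gas phase are 16.5 kcal/mol (the isobutyl member) and 15.2 kcal/mol (the dimethoxymethyl member); the difference comes to 1.3 kcal/mol, and the lower value belongs to the dimethoxymethyl member.

The isobutyl member's reaction energy in a conductor-like polarizable continuum model of toluene amounts to 14.6 kcal/mol, the dimethoxymethyl member's to 14.0 kcal/mol; neither is named as the lower, since 0.6 kcal/mol is too close to call.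

Subtracting the isobutyl member's reaction energy from the dimethoxymethyl member's gives the energy of a formal exchange: the dimethoxymethyl member's reaction forwards, the isobutyl member's backwards.

The shifts from the gas phase to the conductor-like model of toluene are -1.9 kcal/mol (the isobutyl member) and -1.2 kcal/mol (the dimethoxymethyl member); the difference was -1.3 kcal/mol and becomes -0.6 kcal/mol: a change of 0.7 kcal/mol.

The count for this class covers 189 pairs built from 157 reactions: a reaction energy shifts by 1.2 kcal/mol in the median, a difference by 0.2 kcal/mol (sizes only); eight in ten differences change by 0.4 kcal/mol at most; of 50 pairs with a lower member in the gas phase, that member is still the lower in the conductor-like model of toluene in 37, the other one in none, and the call is too close in 13; this pair was itself counted.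

In the case of one more pair from this class, the difference in the gas phase is kept as the estimate in the conductor-like model of toluene, with 0.4 kcal/mol either way covering eight cases out of ten; of the 50 ranked pairs the ranking survives in 37; one reaction energy alone shifts by 1.2 kcal/mol in the median, at least double the 0.2 kcal/mol of a difference; the counts compare one setting with the other and give no verdict on the continuum model.

In this pair the difference changes by 0.7 kcal/mol, outside the rule's 0.4 kcal/mol; in the gas phase the lower reaction energy belongs to the dimethoxymethyl member; in the conductor-like model of toluene the call is too close.

How often such an estimate holds was counted on some computed cases of the class; for further cases it may hold less often.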